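`C=[N:8][C@H:7](N)[C:3](C)(O)[OH:2]`

The reacting atoms are two bonded carbons, C3 and C7, the first bearing two hydroxyl groups and a methyl group, the second an amino group, a hydrogen and N8, in the step drawn as `C=[N:8][C@H:7](N)[C:3](C)(O)[OH:2]>>C=[N:8][C@@:3](C)(O)[C@H:7](N)[OH:2]`. The steps classed with this one are steps that start from one molecule, taken from two public data sets and computed anew; they share one pattern of bonds with it: a carbon-nitrogen bond forms, a carbon-oxygen bond forms, a carbon-nitrogen bond breaks and a carbon-oxygen bond breaks. For the class it counts which bonds change and which of them share an atom, nothing else in the molecule; no member has more than 10 non-hydrogen atoms.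

N8 is singly bonded to C7 and doubly bonded to a methylene end. C3 bears no hydrogen: its four neighbours are C7, the methyl carbon, O2 and the oxygen of the second hydroxyl group. Nothing in the drawing tells the two hydroxyl groups on C3 apart; the label marks O2 as the one that moves. C7 is drawn as a stereocentre. Four bonds change in this one step: C3-O2 breaks and C7-N8 breaks, and C3-N8 forms and C7-O2 forms, so O2 and N8 trade places across the two carbons. At the saddle point the reacting atoms C3, O2, C7 and N8 form a ring of four atoms. In the product, C3 bears N8 with its methylene end, along with the methyl group and the remaining hydroxyl group, and is now drawn as a stereocentre; C7 bears O2 as a hydroxyl group, along with the amino group.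

Both barriers are electronic energies in the gas phase, counted from the minimum at the reactant end of the path, on geometries from B3LYP-D3(BJ)/def2-SVP. 89.1 kcal/mol at M06-2X/def2-TZVP, 85.7 kcal/mol at ωB97M-V/def2-TZVP: this step's barrier moves by -3.4 kcal/mol between the two. Over 107 steps of the class, computed alike, that change has a median of -2.1 kcal/mol; its middle eight tenths run from -3.6 kcal/mol to -0.8 kcal/mol: this step lies inside that span. Take the barrier at M06-2X/def2-TZVP of a next step computed alike and add the median of its class; the barrier at ωB97M-V/def2-TZVP should lie within 1.5 kcal/mol of that: it held in eight of ten or more of these steps. 3.4 kcal/mol is this step's miss with nothing added, 1.3 kcal/mol its miss with the median added (89.1 kcal/mol gives 87.0 kcal/mol, against 85.7 kcal/mol at ωB97M-V/def2-TZVP); the second is within the allowance. This step is one of the 107 steps counted.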